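How high is the barrier when this nitrile oxide adds to this unsaturated aldehyde, and does the figure stay put when the surroundings change?

Good question, and the place to begin is the drawing: `C=C[C:6]#[N+:7][O-:5].C[C:9](C)=[CH:2]C=O>>C=C[C:6]1=[N:7][O:5][C:9](C)(C)[C@@H:2]1C=O`. One molecule has a vinyl group on C6; C6 is triple-bonded to N7, and N7 is bonded to O5, the terminal atom. N7 bears a formal plus charge and O5 a formal minus charge. The other molecule has two methyl groups on C9, and C9 is double-bonded to C2, which bears one hydrogen and a formyl group. That molecule offers two double bonds, the one between C2 and C9 and the carbonyl of the formyl group; the drawn product uses C2 and C9 and leaves the carbonyl alone.

Now pair up the ends. The product joins C6 to C2 and O5 to C9. The carbon with the vinyl group therefore meets the carbon with the formyl group, and the oxygen meets the carbon with the two methyl groups. Counting round the product as drawn gives a ring of five atoms: C6, N7, O5, C9 and C2. In that ring N7 is double-bonded to C6 and single-bonded to O5, and the drawing carries no formal charges. The vinyl group stays on C6, the formyl group stays on C2, and both methyl groups stay on C9. C2 now has four different groups on it, namely hydrogen, the formyl group, C6 and C9, and the drawing gives it a defined configuration. C6-C2 and O5-C9 form in the same step. At the transition state the reacting atoms form a ring of five atoms, and the carbonyl of the formyl group lies s-trans to the reacting C2-C9 double bond.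

Each number in a solvent rests on single points at the gas-phase geometries, in electronic energy at B3LYP-D3(BJ)/def2-SVP, and is set against the gas phase; the barrier is counted from the complex of the two partners; up to 0.5 kcal/mol counts as about the same.

For this step the calculation arrives at a barrier of 16.5 kcal/mol in the gas phase.

Acetonitrile lowers the barrier by 0.1 kcal/mol in the conductor-like model and lowers it by 0.2 kcal/mol in SMD: both count as about the same as in the gas phase.

Toluene leaves the barrier unchanged to the tenth of a kcal/mol in the conductor-like model and raises it by 0.3 kcal/mol in SMD: both count as about the same as in the gas phase.

Between the two solvents in the conductor-like model the barrier differs by 0.1 kcal/mol, which counts as about the same.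

Charges are IAO charges.

The labelled atoms are C6, N7 and O5 of the molecule with the vinyl group and C2 and C9 of the molecule with the formyl group; at them C6-C2 and O5-C9 form, C6-N7 goes from triple to double as drawn, and C2-C9 drops to a single bond.

Signs aside, the labelled atoms bear about as much charge at the transition state as at the reactant end of the path.

Of every 100 steps computed alike whose labelled atoms bear about as much charge, signs aside, at the transition state, acetonitrile in the conductor-like model lowers the barrier in 55, leaves it about the same in 33 and raises it in 12: this step is one of the 33 with about the same barrier; in SMD acetonitrile leaves this step's barrier about the same.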